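The phenoxy member: `C[C:5]1(C)[CH:1]=[C:4](Oc2ccccc2)[CH:7]=[CH:8][S:3]1>>C[C:5](C)=[CH:1]/[C:4](Oc1ccccc1)=[CH:7]\[CH:8]=[S:3]`

The 4-bromophenyl member: `C[C:5]1(C)[CH:1]=[C:4](c2ccc(Br)cc2)[CH:7]=[CH:8][S:3]1>>C[C:5](C)=[CH:1]/[C:4](c1ccc(Br)cc1)=[CH:7]\[CH:8]=[S:3]`

One class holds both reactions shown: taken from left to right as drawn, either one is a six-electron ring opening of a 2H-thiopyran, in which the bond from sulfur to the saturated ring carbon breaks, to an open-chain thiocarbonyl compound with a cis middle double bond.

Same in both reactions: the left-hand side is a six-membered ring of five carbons and one sulfur, with two methyl groups on its saturated carbon, and the right-hand side is an open chain with sulfur at one end and the carbon with the two methyl groups at the other. Going round the ring: S3, C5, C1, C4, C7, C8, and back to S3, with C5 as the saturated carbon. One bond breaks, S3-C5, and that is what opens the ring. C5-C1, C4-C7 and S3-C8 each rises to a double bond. C1-C4 and C7-C8 each drops to a single bond.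

The one group that changes sits on C4. The phenoxy member has a phenoxy group there, joined to C4 through its oxygen; the 4-bromophenyl member has a 4-bromophenyl group, joined to C4 through a ring carbon, with bromine at the opposite position of that ring. C4 bears this group on both sides of each reaction, and C4 is itself an atom whose bonds change, in C1-C4 and in C4-C7. It stands on neither end of S3-C5: C1 lies between C4 and C5, and C7 and C8 lie between C4 and S3.

Right-hand side less left-hand side, taken between the reactant and the product, each at its lowest located minimum: that is either member's reaction energy; the reaction energies compared come from the single level B3LYP-D3(BJ)/def2-SVP, for the gas phase; the same structures, optimised at B3LYP-D3(BJ)/def2-SVP, are used for both kinds of energy, and the harmonic frequencies come from that level; which member has the lower, that is the more negative, reaction energy is said only for differences above 1.0 kcal/mol; each free energy is that of ideal gases at 1 atm and 298.15 K. Taken in electronic energy, the reaction energy is 10.6 kcal/mol in the phenoxy member's case and 14.5 kcal/mol in the 4-bromophenyl member's, so that the phenoxy member lies 3.9 kcal/mol lower. In free energy the reaction energy of the phenoxy member is 7.1 kcal/mol and that of the 4-bromophenyl member 11.7 kcal/mol; the two differ by 4.6 kcal/mol, with the phenoxy member the lower. Subtracting the phenoxy member's reaction energy from the 4-bromophenyl member's gives the energy of a formal exchange: the 4-bromophenyl member's reaction forwards, the phenoxy member's backwards. The step from electronic energy to free energy changes the reaction energy of the phenoxy member by -3.5 kcal/mol and that of the 4-bromophenyl member by -2.8 kcal/mol; that takes the difference from +3.9 kcal/mol to +4.6 kcal/mol: a change of 0.7 kcal/mol. For this class the count runs over 222 pairs, which draw on 205 reactions: a reaction energy shifts by 2.8 kcal/mol in the median, a difference by 0.3 kcal/mol (sizes only); eight in ten differences change by 0.6 kcal/mol at most; ranking is possible in electronic energy for 181 pairs: in free energy the ranking comes out the same in 171, opposite in none, too close to call in 10; this pair was itself counted. Looking ahead to the next pair of this class, the difference in electronic energy is kept as the estimate in free energy, with 0.6 kcal/mol either way covering eight cases out of ten; the ranking is kept in 171 of 181 ranked pairs; one reaction energy alone shifts by 2.8 kcal/mol in the median, at least double the 0.3 kcal/mol of a difference; the accuracy of the harmonic treatment is not what these counts test. For this pair the rule is off by 0.7 kcal/mol, a miss outside the 0.6 kcal/mol that covers eight pairs in ten; the phenoxy member stays the lower member, in electronic energy and in free energy.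

How often such an estimate holds was counted on some computed cases of the class; for further cases it may hold less often.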